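`N#Cc1ccc([N:2]=[N+:9]=[N-:6])cc1.O=C(C(F)(F)F)[CH:5]=[CH2:3]`

Exam question: what does "the barrier" of the step below mean, given that one saddle point can be quoted as several numbers?

The reacting atoms N2, N9, N6, C3 and C5 form a ring of five atoms in the reaction as drawn: `N#Cc1ccc([N:2]=[N+:9]=[N-:6])cc1.O=C(C(F)(F)F)[CH:5]=[CH2:3]>>N#Cc1ccc([N:2]2[N:9]=[N:6][CH2:3][C@@H:5]2C(=O)C(F)(F)F)cc1`. N2 carries the aryl ring with the cyano group, and N6 is the free end of the azide. C5 carries the carbonyl group with the trifluoromethyl group, and C3 is the methylene end of the double bond. Two bonds form: N2-C5 and N6-C3. C5-C3 drops to a single bond, and N2-N9 drops to a single bond. As drawn, from left to right, this step is a 1,3-dipolar cycloaddition of an azide to an alkene. The saddle point is s-trans: the carbonyl group on C5 has its oxygen on the side of its bond to C5 away from the double bond C5-C3.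

Four questions are open. How high is the climb to this saddle point? From which starting point is it counted? What do other levels give on the same geometries? What does a continuum medium do to it?

A number needs its convention, and here energies are given in electronic energy at ωB97M-V/def2-TZVP//B3LYP-D3(BJ)/def2-SVP in the gas phase and a barrier is counted from the separated molecules, unless something else is named. The calculation arrives at a barrier of 17.0 kcal/mol above the separated molecules, in electronic energy at ωB97M-V/def2-TZVP//B3LYP-D3(BJ)/def2-SVP in the gas phase.

The separated molecules are one starting point. The minimum at the reactant end of the path is another, and there the two molecules lie together as a complex. The same saddle point carries a barrier of 22.4 kcal/mol above the complex of the two partners, in electronic energy at ωB97M-V/def2-TZVP//B3LYP-D3(BJ)/def2-SVP in the gas phase. How far apart do the two zeros lie? Counted from the complex of the two partners the barrier in electronic energy at B3LYP-D3(BJ)/def2-SVP in the gas phase is 8.1 kcal/mol higher than counted from the separated molecules. One caution: in a basis of this size each partner borrows the other's basis functions once the two are close, which lowers the complex and the transition state by a few kcal/mol against the separated molecules (basis-set superposition).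

Next, hold the geometries fixed and change the level. With the saddle point and the minima on both sides kept as optimised at B3LYP-D3(BJ)/def2-SVP, the barrier in electronic energy above the separated molecules in the gas phase comes to 9.7 kcal/mol at B3LYP-D3(BJ)/def2-SVP, 17.0 kcal/mol at B3LYP/6-31G(d), 9.6 kcal/mol at PBE0-D3(BJ)/def2-SVP, 16.1 kcal/mol at ωB97X-D/6-311+G(d,p) and 17.0 kcal/mol at ωB97M-V/def2-TZVP. Each of these values can be set against the value at the level of the geometries. To begin, in electronic energy in the gas phase, the change from B3LYP-D3(BJ)/def2-SVP to B3LYP/6-31G(d)//B3LYP-D3(BJ)/def2-SVP raises the barrier, counted from the separated molecules, by 7.3 kcal/mol. Then, in electronic energy in the gas phase, the change from B3LYP-D3(BJ)/def2-SVP to ωB97X-D/6-311+G(d,p)//B3LYP-D3(BJ)/def2-SVP raises the barrier, counted from the separated molecules, by 6.4 kcal/mol. The remaining comparison is this one: in electronic energy in the gas phase, the change from B3LYP-D3(BJ)/def2-SVP to PBE0-D3(BJ)/def2-SVP//B3LYP-D3(BJ)/def2-SVP moves the barrier, counted from the separated molecules, by 0.1 kcal/mol: the two values count as about the same.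

Last comes the medium, with two solvents and two continuum models for each. For the one solvent, the barrier, counted from the separated molecules, rises by 1.7 kcal/mol on the way from the gas phase into a conductor-like polarizable continuum model of acetonitrile, at B3LYP-D3(BJ)/def2-SVP, in electronic energy; the barrier, counted from the separated molecules, moves by 0.0 kcal/mol on the way from the gas phase into the SMD (solvation model based on density) continuum model of acetonitrile, at B3LYP-D3(BJ)/def2-SVP, in electronic energy: the two values count as about the same. For the other, the barrier, counted from the separated molecules, moves by 0.9 kcal/mol on the way from the gas phase into a conductor-like polarizable continuum model of toluene, at B3LYP-D3(BJ)/def2-SVP, in electronic energy: the two values count as about the same; the barrier, counted from the separated molecules, moves by 0.3 kcal/mol on the way from the gas phase into the SMD (solvation model based on density) continuum model of toluene, at B3LYP-D3(BJ)/def2-SVP, in electronic energy: the two values count as about the same.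

The path ends at the product `N#Cc1ccc(N2N=NC[C@@H]2C(=O)C(F)(F)F)cc1`. The step has a reaction energy that comes to -20.3 kcal/mol between the minima at the two ends of the path, in electronic energy at ωB97M-V/def2-TZVP//B3LYP-D3(BJ)/def2-SVP in the gas phase. The same path shows a reaction energy that comes to -15.7 kcal/mol between the minima at the two ends of the path, in electronic energy at B3LYP-D3(BJ)/def2-SVP in the gas phase.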